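Two molecules meet in every member of this series. One is the same each time, `[O-:5]/[S+:2]=[CH:3]/c1ccc(Cl)cc1`: carbon C3 carries one hydrogen and a benzene ring with chlorine para to the point of attachment, C3 is double-bonded to S2, and S2 bears O5. Formal charges are drawn on this chain of three atoms, plus on S2 and minus on O5. The other molecule is a terminal alkyne, such as `[CH:6]#[C:4]Cl`, with a hydrogen on C6 and the group that varies on C4.

Which bonds change? The labelled reaction of the chloro member, `Clc1ccc(/[CH:3]=[S+:2]/[O-:5])cc1.Cl[C:4]#[CH:6]>>Clc1ccc([C@H:3]2[S:2][O:5][C:4](Cl)=[CH:6]2)cc1`, stands for all five. C3-C6 forms and O5-C4 forms, and the reacting atoms C3, S2, O5, C4 and C6 make a ring of five atoms at the transition state. C3-S2 drops to a single bond. In the drawn product, `Cl[C:4]1=[CH:6][C@@H:3](c2ccc(Cl)cc2)[S:2][O:5]1`, C4 and C6 are joined by a double bond.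

Where does the variation sit? The group stands on C4, the carbon that receives O5, and so directly on a reacting atom. C6, the carbon that meets C3, keeps its hydrogen in all five members, and the partner with sulfur stays as it is. The members fall into groups by what is joined to C4. The chloro and bromo members put a halogen there, while the other three put a carbon there. In the methyl member that carbon bears three hydrogens. In the 2-thienyl member, `C#Cc1cccs1`, and the 3-furyl member, `C#Cc1ccoc1`, it belongs to a ring of five atoms, with sulfur in the one ring and oxygen in the other.

How high is the climb for each member, and which other quantity moves along with it? Throughout, energies are given in electronic energy at ωB97M-V/def2-TZVP//B3LYP-D3(BJ)/def2-SVP in the gas phase, unless something else is named, and a barrier is counted from the separated molecules. Setting a halogen against a ring, the barrier in electronic energy above the separated molecules at ωB97M-V/def2-TZVP//B3LYP-D3(BJ)/def2-SVP in the gas phase for the 2-thienyl member, 17.9 kcal/mol, is lower than that for the chloro member, 19.4 kcal/mol. Bromine on C4 goes with a barrier of 19.3 kcal/mol in electronic energy above the separated molecules at ωB97M-V/def2-TZVP//B3LYP-D3(BJ)/def2-SVP in the gas phase for the bromo member. Of the remaining pair, the barrier in electronic energy above the separated molecules at ωB97M-V/def2-TZVP//B3LYP-D3(BJ)/def2-SVP in the gas phase for the methyl member, 18.3 kcal/mol, and that for the 3-furyl member, 18.2 kcal/mol, are about the same. The calculation spreads the five across a range of 1.5 kcal/mol between the lowest and the highest value of the barrier in electronic energy above the separated molecules at ωB97M-V/def2-TZVP//B3LYP-D3(BJ)/def2-SVP in the gas phase in the series.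

Which distance at the transition state moves along with these barriers? For the new bond to C6, in rising order of the length of C3-C6 at the transition state: the 2-thienyl member, 2.06 Å, and the 3-furyl member, 2.07 Å, about the same; the methyl member, 2.14 Å; the bromo member, 2.21 Å, and the chloro member, 2.22 Å, about the same. Does this distance go along with the barrier? Among the five members, in every pair that differs in both, the lower barrier in electronic energy above the separated molecules at ωB97M-V/def2-TZVP//B3LYP-D3(BJ)/def2-SVP in the gas phase goes with the shorter C3-C6 distance at the transition state. The other new bond is O5-C4. For this bond, in rising order of the length of O5-C4 at the transition state: the bromo member, 2.19 Å, and the chloro member, 2.19 Å, about the same; the methyl member, 2.24 Å; the 3-furyl member, 2.36 Å; the 2-thienyl member, 2.42 Å. Does this distance go along with the barrier? Among the five members, in every pair that differs in both, the lower barrier in electronic energy above the separated molecules at ωB97M-V/def2-TZVP//B3LYP-D3(BJ)/def2-SVP in the gas phase goes with the longer O5-C4 distance at the transition state. Now the bond orders.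

For these, the bond orders are of Wiberg's kind, in the IAO basis, at B3LYP-D3(BJ)/def2-SVP. Across the series, the transition state is early in all five members. Which of the two new bonds has come further where a ring stands on C4? C3-C6 has covered 42% of the way to its product bond order at the transition state of the 2-thienyl member, and O5-C4 has covered 19% of the way to its product bond order. In the optimised structure, at the transition state of the 2-thienyl member, C3-C6 is further along than O5-C4. The 3-furyl member comes next. C3-C6 has covered 41% of the way to its product bond order at the transition state of the 3-furyl member, and O5-C4 has covered 21% of the way to its product bond order. For this ring, at the transition state of the 3-furyl member, O5-C4 is less advanced than C3-C6.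

What remains is the energy between the two sides of the reaction, the separate partners and the closed ring. With chlorine on C4, the calculation has a reaction energy for the chloro member of -57.7 kcal/mol in electronic energy between the separate, relaxed molecules of the two sides at ωB97M-V/def2-TZVP//B3LYP-D3(BJ)/def2-SVP in the gas phase. Bromine in its place comes with a reaction energy for the bromo member of -56.7 kcal/mol in electronic energy between the separate, relaxed molecules of the two sides at ωB97M-V/def2-TZVP//B3LYP-D3(BJ)/def2-SVP in the gas phase. The methyl group on C4 goes with a reaction energy for the methyl member of -53.5 kcal/mol in electronic energy between the separate, relaxed molecules of the two sides at ωB97M-V/def2-TZVP//B3LYP-D3(BJ)/def2-SVP in the gas phase. The two rings on C4 come with a reaction energy for the 2-thienyl member of -53.3 kcal/mol in electronic energy between the separate, relaxed molecules of the two sides at ωB97M-V/def2-TZVP//B3LYP-D3(BJ)/def2-SVP in the gas phase and a reaction energy for the 3-furyl member of -53.8 kcal/mol in electronic energy between the separate, relaxed molecules of the two sides at ωB97M-V/def2-TZVP//B3LYP-D3(BJ)/def2-SVP in the gas phase. Does the reaction energy go along with the barrier here? Among the five members, in every pair that differs in both, the lower barrier in electronic energy above the separated molecules at ωB97M-V/def2-TZVP//B3LYP-D3(BJ)/def2-SVP in the gas phase goes with the higher reaction energy between the separate, relaxed molecules of the two sides.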